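Student: What changes, atom by atom, between the two sides of this step?

Tutor: Start from the groups at the reacting atoms, as drawn: `N#Cc1cccc([C:6]#[N+:3][O-:5])c1.C[C:9]#[CH:4]>>C[c:9]1[c:6](-c2cccc(C#N)c2)[n:3][o:5][cH:4]1`. The step drawn here, read from left to right, is a 1,3-dipolar cycloaddition of a nitrile oxide to an alkyne. The nitrile oxide `N#Cc1cccc([C:6]#[N+:3][O-:5])c1` is a benzene ring with two substituents meta to each other: a cyano group and the chain of C6, N3 and O5. C6 is bonded to the benzene ring and joined to N3 by a triple bond. N3 carries a formal positive charge, and O5, the end atom of the chain, carries a formal negative charge. The alkyne `[CH:4]#[C:9]C` has a triple bond between C9 and C4; C9 carries a methyl group and C4 carries one hydrogen. On the right stands a single molecule, `C[c:9]1[cH:4][o:5][n:3][c:6]1-c1cccc(C#N)c1`, with a ring of five atoms in the order C9, C6, N3, O5, C4 and no formal charges. Two bonds are new: C6-C9 and O5-C4. The triple bonds of the nitrile oxide chain and of the alkyne are gone, and the atom pairs they joined are now neighbours in the new ring. The benzene ring on C6 and the methyl group on C9 now stand on neighbouring ring atoms.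

A reaction energy is the difference between the separate, relaxed molecules of the two sides; the geometries come from B3LYP-D3(BJ)/def2-SVP and stay the same at both levels; electronic energies in the gas phase are used throughout. This step's reaction energy is -79.4 kcal/mol at B3LYP-D3(BJ)/def2-SVP and -83.0 kcal/mol at ωB97M-V/def2-TZVP; that is a shift of -3.6 kcal/mol. Over 231 counted steps of this class, the shift has its median at -3.5 kcal/mol; -4.5 kcal/mol to -2.6 kcal/mol holds eight of ten; this step is among those counted and lies inside that span. With a further step of this class in hand, the estimate of the reaction energy at ωB97M-V/def2-TZVP is the value at B3LYP-D3(BJ)/def2-SVP less 3.5 kcal/mol, allowing 1.0 kcal/mol, that span's farthest reach from its median; such a margin covers the move from one level to the other and says nothing of the error left at the second. On this step: -79.4 kcal/mol less 3.5 kcal/mol gives -82.9 kcal/mol; the value computed at ωB97M-V/def2-TZVP is -83.0 kcal/mol; 0.1 kcal/mol apart, inside the margin.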